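`C1C[C@H:2]2[N:6]=[N:7][C@@H:4]1[CH:1]=[N:3]2>>C1C[CH:2]=[N:3][CH:1]=[CH:4]1.[N:7]#[N:6]`

`COC[C@@H]1C[C@H:2]2[N:6]=[N:7][C@@H:4]1[CH:1]=[N:3]2>>COC[C@@H]1C[CH:2]=[N:3][CH:1]=[CH:4]1.[N:7]#[N:6]`

The two reactions drawn here belong to one class: read from left to right, each is a retro-Diels-Alder loss of dinitrogen from the bridged adduct of an azine and an alkene or allene.

What stays the same in both reactions is the reacting core. Each reactant is a bicyclic molecule in which the bridgehead carbons C2 and C4 are joined by three bridges of two atoms each. One bridge consists of N6 and N7, joined by a double bond, with N6 on C2 and N7 on C4. A second consists of C1 and N3, also joined by a double bond, with C1 on C4 and N3 on C2. The third is a saturated two-carbon bridge. In the hydrogen member and the methoxymethyl member alike, C4-N7 and N6-C2 break, and no connection forms between separate atoms. N7-N6 rises to a triple bond, giving dinitrogen as one product. C4-C1 and C2-N3 each rise to a double bond, and N3-C1 drops to a single bond. The other product is a six-membered ring with one nitrogen atom and two double bonds. In the hydrogen member, both carbons of the saturated bridge are methylene carbons. In the methoxymethyl member, the bridge carbon bonded to C4 bears a methoxymethyl group in place of one hydrogen. That carbon gains and loses no ring bond, and it stands next to C4, an atom that loses a bond.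

All barriers here come from one level, B3LYP-D3(BJ)/def2-SVP, in the gas phase; a barrier means, for both members, the height above the reactant at its lowest located minimum; at 1.0 kcal/mol or less a gap counts as too close to call; both kinds of energy rest on the geometries computed at B3LYP-D3(BJ)/def2-SVP, and the harmonic frequencies are computed there too; a free energy here means 298.15 K and an ideal gas at 1 atm for every molecule.

The hydrogen member's barrier stands at 7.7 kcal/mol and the methoxymethyl member's at 9.1 kcal/mol in electronic energy; the gap is 1.4 kcal/mol, and the lower barrier is the hydrogen member's.

In free energy, the hydrogen member has a barrier of 5.5 kcal/mol and the methoxymethyl member one of 6.9 kcal/mol; between the two lies a gap of 1.4 kcal/mol, the hydrogen member being the lower.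

From electronic energy to free energy the hydrogen member's barrier moves by -2.2 kcal/mol and the methoxymethyl member's by -2.2 kcal/mol: taken as the methoxymethyl member's barrier less the hydrogen member's, the gap is +1.4 kcal/mol before the change and after, the same to the tenth.

Among 416 counted pairs that 385 reactions of the class form, the sizes of the moves have these medians: 2.2 kcal/mol for a barrier, 0.1 kcal/mol for a gap; for eight of ten gaps the move is 0.3 kcal/mol or less; of the 71 pairs whose gap is called in electronic energy, the order in free energy is the same in 44, the reverse in none and too close to call in 27; this pair is among those counted.

With a further pair of the class in view, carry the gap over from electronic energy to free energy unchanged and allow 0.3 kcal/mol, which covers eight cases of ten; a barrier by itself moves by 2.2 kcal/mol in the median, at least twice as far as a gap (0.1 kcal/mol); how true the harmonic treatment is lies outside these numbers.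

The gap of this pair moves by 0.0 kcal/mol, which lies within the 0.3 kcal/mol that covers eight cases of ten; and the order stands: the lower barrier is the hydrogen member's in electronic energy and in free energy.

How often such an estimate holds was counted on some computed cases of the class; for further cases it may hold less often.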